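`N#Cc1ccc([C:1]2=[C:6](C(F)(F)F)[CH2:4][O:9][C:7](=O)[CH2:8]2)cc1>>N#Cc1ccc([C:1]([C:6](C(F)(F)F)=[CH2:4])=[CH2:8])cc1.O=[C:7]=[O:9]`

`N#CC[C:1]1=[C:6](C(F)(F)F)[CH2:4][O:9][C:7](=O)[CH2:8]1>>N#CC[C:1]([C:6](C(F)(F)F)=[CH2:4])=[CH2:8].O=[C:7]=[O:9]`

Read from left to right, both reactions drawn here are of one class: each is a retro-hetero-Diels-Alder loss of carbon dioxide from a 3,6-dihydro-2-pyranone to a diene.

Same in the 4-cyanophenyl member and the cyanomethyl member: a six-membered cyclic ester ring holding one carbon-carbon double bond. Going round the ring, C1 is double-bonded to C6, C6 is joined to the methylene carbon C4, C4 to the ring oxygen O9, O9 to the carbonyl carbon C7, C7 to the methylene carbon C8, and C8 back to C1. C6 carries a trifluoromethyl group in both members, and C7 carries the exocyclic carbonyl oxygen.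

The bond changes are identical in the two members. C8-C7 and C4-O9 break, which opens the ring and splits it into two fragments. C1-C6 drops to a single bond, while C8-C1, C6-C4 and O9-C7 each rise to a double bond.

The one thing changed is the group on C1. In the 4-cyanophenyl member, C1 is bonded to a benzene ring with the cyano group para to that bond. In the cyanomethyl member, C1 is bonded to a methylene carbon that carries the cyano group. Either way, the varied group sits directly on a reacting atom, with the cyano group further off.

Products for each member: carbon dioxide, built from C7, O9 and the carbonyl oxygen, and a diene with methylene ends C4 and C8.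

The two barriers have the same kind of zero: the reactant at its lowest located minimum; all barriers here are electronic energies in the gas phase; which barrier is the lower is said only for gaps over 1.0 kcal/mol; the geometries come from B3LYP-D3(BJ)/def2-SVP for both levels.

The 4-cyanophenyl member's barrier stands at 38.4 kcal/mol and the cyanomethyl member's at 40.3 kcal/mol at B3LYP-D3(BJ)/def2-SVP: the 4-cyanophenyl member has the lower barrier, by 1.9 kcal/mol.

The 4-cyanophenyl member comes to a barrier of 44.2 kcal/mol at ωB97M-V/def2-TZVP, the cyanomethyl member to one of 45.6 kcal/mol: the 4-cyanophenyl member has the lower barrier, by 1.4 kcal/mol.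

With the change of level the 4-cyanophenyl member's barrier moves by +5.8 kcal/mol and the cyanomethyl member's by +5.3 kcal/mol; taken as the cyanomethyl member's barrier less the 4-cyanophenyl member's, the gap is +1.9 kcal/mol at B3LYP-D3(BJ)/def2-SVP and +1.4 kcal/mol at ωB97M-V/def2-TZVP, a move of 0.5 kcal/mol.

Taking the counted pairs of the class together, 387 pairs of 306 reactions, by size, the median move is 5.7 kcal/mol for a barrier and 0.6 kcal/mol for a gap, and eight gaps of ten move by 1.3 kcal/mol or less; of the 267 pairs whose gap is called at B3LYP-D3(BJ)/def2-SVP, the order at ωB97M-V/def2-TZVP is the same in 226, the reverse in none and too close to call in 41; the count takes in this pair too.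

With a further pair of the class in view, the estimate of the gap at ωB97M-V/def2-TZVP is the gap at B3LYP-D3(BJ)/def2-SVP, to within 1.3 kcal/mol in eight cases of ten; against a gap's 0.6 kcal/mol, a barrier's own median move is 5.7 kcal/mol: twice as much or more; how true either level is lies outside these numbers.

For this pair the gap's move is 0.5 kcal/mol: within the 1.3 kcal/mol that covers eight cases of ten; and the order stands: the lower barrier is the 4-cyanophenyl member's at B3LYP-D3(BJ)/def2-SVP and at ωB97M-V/def2-TZVP.

How often such an estimate holds was counted on some computed cases of the class; for further cases it may hold less often.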